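Start with what sits on the reacting atoms in `C1CC1[N+:3](=[CH2:1])[O-:7].C/[N:9]=[CH:8]/CC(F)F>>C[N:9]1[O:7][N:3](C2CC2)[CH2:1][C@H:8]1CC(F)F`. The nitrone `[CH2:1]=[N+:3]([O-:7])C1CC1` has a cyclopropyl ring and a formal positive charge on the nitrogen N3, a formal negative charge on O7, and a plain methylene end at C1, with two hydrogens and no other group. The imine `C/[N:9]=[CH:8]/CC(F)F` has a methyl group on its nitrogen N9, while its carbon C8 holds one hydrogen and a two-carbon chain that ends in two fluorines. As drawn, two bonds form, C1-C8 and O7-N9, and they close a five-membered ring that holds N3, with the cyclopropyl ring still attached. C1-N3 drops to a single bond, and C8-N9 drops to a single bond as well. As drawn, from left to right, this step is a 1,3-dipolar cycloaddition of a nitrone to an imine. This way round is one of two ways in which these two partners could add; calculation alone does not settle which way such partners take in an experiment.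

Here the saddle point and the minima on both sides were optimised at B3LYP-D3(BJ)/def2-SVP, and every other level is a single point on those geometries. At the saddle point the reacting atoms form a ring of five atoms, in the endo arrangement. A barrier quoted in a paper is always a barrier at some level, and the questions for this one saddle point are plain. Which way, and how far, does the number shift on going to each other level? What barrier does each level then give? Unless something else is named, an energy here is an electronic energy at B3LYP-D3(BJ)/def2-SVP in the gas phase and a barrier is counted from the separated molecules.

Take the levels one name at a time, beginning with the one that keeps the same functional name. Set against B3LYP-D3(BJ)/def2-SVP, B3LYP/6-31G(d)//B3LYP-D3(BJ)/def2-SVP raises the barrier, counted from the separated molecules, by 7.1 kcal/mol (this shift includes the effect of dropping the dispersion correction); both barriers are in electronic energy in the gas phase. Next comes a new name for both functional and basis set. Set against B3LYP-D3(BJ)/def2-SVP, M06-2X/6-311+G(d,p)//B3LYP-D3(BJ)/def2-SVP raises the barrier, counted from the separated molecules, by 8.0 kcal/mol; both barriers are in electronic energy in the gas phase. The last of the three brings another functional and another basis set again. Set against B3LYP-D3(BJ)/def2-SVP, PBE0-D3(BJ)/def2-TZVP//B3LYP-D3(BJ)/def2-SVP raises the barrier, counted from the separated molecules, by 3.7 kcal/mol; both barriers are in electronic energy in the gas phase.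

Now the barriers themselves, in the same order of levels. In the calculation, with the saddle point and the minima on both sides kept as optimised at B3LYP-D3(BJ)/def2-SVP, the barrier in electronic energy above the separated molecules in the gas phase comes to 19.1 kcal/mol at B3LYP-D3(BJ)/def2-SVP, 26.2 kcal/mol at B3LYP/6-31G(d), 27.1 kcal/mol at M06-2X/6-311+G(d,p) and 22.8 kcal/mol at PBE0-D3(BJ)/def2-TZVP.

What remains is the balance between the two partners and the ring product. The step comes out with a 0.5 kcal/mol reaction energy in electronic energy between the separate, relaxed molecules of the two sides at B3LYP-D3(BJ)/def2-SVP in the gas phase. Going to the next level in the same order, the calculation gives a 5.2 kcal/mol reaction energy in electronic energy between the separate, relaxed molecules of the two sides at B3LYP/6-31G(d)//B3LYP-D3(BJ)/def2-SVP in the gas phase. The third level gives a -2.3 kcal/mol reaction energy in electronic energy between the separate, relaxed molecules of the two sides at M06-2X/6-311+G(d,p)//B3LYP-D3(BJ)/def2-SVP in the gas phase, and the fourth gives a -1.6 kcal/mol reaction energy in electronic energy between the separate, relaxed molecules of the two sides at PBE0-D3(BJ)/def2-TZVP//B3LYP-D3(BJ)/def2-SVP in the gas phase.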